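Start with what sits on the reacting atoms. In `O=Cc1ccc([C:9]#[N+:3][S-:5])cc1` C9 carries a benzene ring with a formyl group at the para position, N3 stands next to C9, and S5 is a terminal atom with a formal negative charge and no other substituent. In `C[CH:1]=[CH2:8]` C1 bears the methyl group and one hydrogen, while C8 is a methylene end.

Which bonds can form? Each end of the chain of C9, N3 and S5 has to meet one carbon of the double bond, and there are two ways to pair them. One is drawn as `O=Cc1ccc([C:9]#[N+:3][S-:5])cc1.C[CH:1]=[CH2:8]>>C[C@@H:1]1[C:9](c2ccc(C=O)cc2)=[N:3][S:5][CH2:8]1`: C9-C1 forms, S5-C8 forms, and the methyl group ends up on the ring carbon beside C9. This is the substituted carbon at carbon path. The other is drawn as `O=Cc1ccc([C:9]#[N+:3][S-:5])cc1.C[CH:1]=[CH2:8]>>C[C@H:1]1[S:5][N:3]=[C:9](c2ccc(C=O)cc2)[CH2:8]1`: C9-C8 forms, S5-C1 forms, and the methyl group ends up on the ring carbon beside sulfur. This is the substituted carbon at sulfur path. Both products, `C[C@H]1CSN=C1c1ccc(C=O)cc1` and `C[C@@H]1CC(c2ccc(C=O)cc2)=NS1`, are five-membered rings.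

What might one anticipate from the drawings alone? The forecaster reasoned that bonding C1 to C9 would push the methyl group toward the aryl ring, and that pairing C8 with C9 would keep the two apart. The forecaster argued that propene would react through its filled orbital, with the empty orbital of the dipole as its partner. It reasoned that the filled orbital would be larger on C8 and that the empty orbital would be concentrated on C9. Matching those coefficients should join C9 to C8 and S5 to C1. The forecaster expected that the substituted carbon at sulfur path would have the lower barrier. The forecaster reasoned that the long forming carbon-sulfur bond would soften the penalty on the other path, and it judged how wide the gap would be.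

Barriers are counted from the separated molecules; unless something else is named they are given in electronic energy, in the gas phase, at ωB97M-V/def2-TZVP//B3LYP-D3(BJ)/def2-SVP. As to the two paths, the blind forecast that the substituted carbon at sulfur path would have the lower barrier holds: the barrier in electronic energy above the separated molecules at ωB97M-V/def2-TZVP//B3LYP-D3(BJ)/def2-SVP in the gas phase on the substituted carbon at carbon path, 10.2 kcal/mol, is higher than that on the substituted carbon at sulfur path, 9.0 kcal/mol. The blind forecast of 2.0 kcal/mol for the gap by which the substituted carbon at sulfur path would lie below the other, both barriers taken in electronic energy above the separated molecules at ωB97M-V/def2-TZVP//B3LYP-D3(BJ)/def2-SVP in the gas phase, came out 0.8 kcal/mol too large, which counts as a hit.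

What do the two saddle points look like? Here the calculation finds 2.28 Å for C9-C1 and 2.72 Å for S5-C8 at the transition state of the substituted carbon at carbon path. The rival saddle point has 2.26 Å for C9-C8 and 2.83 Å for S5-C1 at the transition state of the substituted carbon at sulfur path. As for their position along the way from the separated molecules to the ring, the transition state is early in both paths.

What does the comparison of the two barriers come to? Side by side, the barrier in electronic energy above the separated molecules at ωB97M-V/def2-TZVP//B3LYP-D3(BJ)/def2-SVP in the gas phase of the substituted carbon at carbon path lies 1.2 kcal/mol above that of the substituted carbon at sulfur path. The substituted carbon at sulfur path is favoured over the substituted carbon at carbon path, of the paths computed.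

How is charge spread over the reacting atoms at the two saddle points? The bond orders are of Wiberg's kind, in the IAO basis and the charges are IAO charges, at B3LYP-D3(BJ)/def2-SVP. At the carbon that bears the aryl ring, the charge on C9 at the transition state of the substituted carbon at sulfur path, 0.11 e, and that at the transition state of the substituted carbon at carbon path, 0.09 e, are about the same. At the terminal atom of the chain, the charge on S5 at the transition state of the substituted carbon at carbon path, 0.07 e, is more positive than that at the transition state of the substituted carbon at sulfur path, 0.03 e. The two carbons from propene carry a charge of -0.14 e on C1 at the transition state of the substituted carbon at carbon path and a charge of -0.28 e on C8. On the rival path the same two carbons carry a charge of -0.09 e on C1 at the transition state of the substituted carbon at sulfur path and a charge of -0.32 e on C8.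

What of the two rings once they are closed? The reaction energy in electronic energy between the separate, relaxed molecules of the two sides at ωB97M-V/def2-TZVP//B3LYP-D3(BJ)/def2-SVP in the gas phase on the substituted carbon at sulfur path, -54.0 kcal/mol, and that on the substituted carbon at carbon path, -53.2 kcal/mol, are about the same.

A second pair of barriers comes from the method that supplied the geometries. There, the barrier in electronic energy above the separated molecules at B3LYP-D3(BJ)/def2-SVP in the gas phase on the substituted carbon at sulfur path, 4.5 kcal/mol, is lower than that on the substituted carbon at carbon path, 5.9 kcal/mol.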